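I have one line in front of me, and the forecaster's first thought starts from the same line: `[H]/N=[C:8](/C)[C:6](=[O:9])[C:4]#C>>[O+:9]#[C-:6].[H]/N=[C:8](/C)[C:4]#C`. To the forecaster this was an extrusion of carbon monoxide from an open-chain ketone.

I read the atoms before going on. C6 is the carbonyl carbon, double-bonded to O9 in the drawing. C6 has two carbon neighbours. One is C8, the imine carbon, which also carries the methyl group. The other is C4, an alkyne carbon. Two bonds break, C6-C8 and C6-C4. One bond forms, C8-C4. C6 leaves with O9 as carbon monoxide, and the chain closes up around the gap.

Now I follow the forecaster's line. The forecaster pictured C6 sliding out of the chain with C8 and C4 closing a new bond to each other. The forecaster reasoned that this would be costly. It argued that two carbon-carbon sigma bonds would have to be largely broken before the new bond was well formed. The forecaster thought the substituents would moderate that cost without removing it. It expected help from the imine nitrogen and from the alkyne, with a barrier somewhat below that of a plain ketone with two alkyl groups.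

The two breaking bonds were expected to differ. The forecaster reasoned that the bond to the sp carbon C4 would be short and strong and would resist stretching. It expected the nitrogen lone pair to delocalise as C6-C8 lengthened. The forecaster concluded that C6-C8 would be the more advanced cleavage and the longer of the two.

One more step in that reasoning concerns position along the path. The forecaster assumed that losing carbon monoxide from a ketone would be endothermic in electronic energy. It inferred that the saddle point should lie toward products with C8-C4 substantially formed. The forecaster judged the transition state to be late and asymmetric.

I commit those expectations to memory and turn to the calculation. I take the imine side to begin with. The optimised structure opens with a C6-C8 distance of 1.53 Å at the reactant end of the path. Next comes a C6-C8 distance of 1.50 Å at the transition state. The forecast of 2.10 Å for C6-C8 is 0.60 Å longer than the calculated value.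

The alkynyl side is my next stop. Here the calculation starts from a C6-C4 distance of 1.45 Å at the reactant end of the path. Then I read a C6-C4 distance of 2.01 Å at the transition state. The forecast of 1.90 Å for C6-C4 is 0.11 Å shorter than the calculated value and counts as a hit. Set side by side, C6-C4 at the transition state, 2.01 Å, is longer than C6-C8, 1.50 Å.

That leaves the new bond. The calculation has a C8-C4 distance of 1.81 Å at the transition state, and then a C8-C4 distance of 1.45 Å at the product end of the path. I check the motion that crosses the saddle. The calculation finds a single imaginary frequency of 812i cm-1. Of the stretching of the three forming and breaking bonds in the imaginary mode, C8-C4 makes up 61%. Of the stretching of the three forming and breaking bonds in the imaginary mode, C6-C4 makes up 32%. Of the stretching of the three forming and breaking bonds in the imaginary mode, C6-C8 makes up 8%.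

Distances alone leave me short of a measure of how far each bond has come. For that, by bond order is meant the Wiberg bond order in the IAO basis, by charge the IAO charge, at B3LYP-D3(BJ)/def2-SVP. The three carbon-carbon contacts come out as a C8-C4 bond order of 0.50 at the transition state, a C6-C8 bond order of 0.91 and a C6-C4 bond order of 0.34. The departing carbonyl unit has a C6-O9 bond order of 2.18. I go through the progress bond by bond. C8-C4 has made 47% of its change in bond order. C6-C8 has made 3% of its change in bond order. C6-C4 has made 68% of its change in bond order. The forecast that C6-C8 would be the more advanced cleavage and the longer of the two breaking bonds does not hold. The three forming and breaking bonds have made 39% of their change in bond order on average. The blind forecast that the transition state would be late does not hold: this is an early transition state.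

What of the sequence? Along the path C6-C4 changes before C6-C8, and along the path C6-C8 lags behind C8-C4. The path runs in one stage, with a synchronicity of 0.54 at the transition state.

I look at the charges on the carbon that leaves. The calculation has C6 with a charge of 0.32 e at the reactant end of the path, then C6 with a charge of 0.42 e at the transition state. The alkyne carbon goes from C4 with a charge of -0.07 e at the reactant end of the path to C4 with a charge of -0.18 e at the transition state.

Last comes the energy, which I have saved for the end. What follows is electronic energy at ωB97M-V/def2-TZVP on geometries from B3LYP-D3(BJ)/def2-SVP in the gas phase wherever nothing else is named, with each barrier counted from the minimum at the reactant end of the path. The balance of the step comes to a reaction energy of -1.2 kcal/mol in electronic energy between the minima at the two ends of the path at ωB97M-V/def2-TZVP//B3LYP-D3(BJ)/def2-SVP in the gas phase. Now the climb itself. With the saddle point and the minima on both sides kept as optimised at B3LYP-D3(BJ)/def2-SVP, the barrier in electronic energy above the minimum at the reactant end of the path in the gas phase comes to 81.1 kcal/mol at B3LYP-D3(BJ)/def2-SVP, 79.3 kcal/mol at M06-2X/def2-TZVP and 80.3 kcal/mol at ωB97M-V/def2-TZVP. The blind forecast of 68.0 kcal/mol for the barrier in electronic energy above the minimum at the reactant end of the path at ωB97M-V/def2-TZVP//B3LYP-D3(BJ)/def2-SVP in the gas phase lies 12.3 kcal/mol under the calculated value.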